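Student: In `C[C:4](=O)[CH2:7][CH:8](C)[C:5](N)=O>>C[CH:8]=[CH2:7].C[C:4](=O)[C:5](N)=O`, what has to happen at C5-C4, C8-C5, C7-C4 and C8-C7, and how high is the barrier of this step?

Tutor: A carbon-carbon bond forms, two carbon-carbon bonds break and a carbon-carbon single bond becomes a double bond: this step and the other members of its class, steps that start from one molecule, taken from two public data sets and computed anew, share this pattern of bonds. In the steps of one class the same bonds change and the same ones share an atom; the members have at most 10 non-hydrogen atoms.

The reactant holds a ketone and a primary amide in one open chain. C4 is the ketone carbon: it bears the carbonyl oxygen, a methyl group and C7. C7 is a methylene carbon with two hydrogens, bonded to C4 and C8. C8 bears one hydrogen, a methyl group, C7 and C5. C5 is the amide carbon, with its carbonyl oxygen and its amino group. Two atoms, C7 and C8, stand between the two carbonyl carbons in the chain.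

In this step, C7-C4 breaks, C8-C5 breaks and C5-C4 forms. C4 now bears C5 in place of C7, and C5 now bears C4 in place of C8, which gives a product with its ketone carbon and amide carbon directly bonded. C8-C7 rises to a double bond in the other product, propene, where C7 is the methylene end and C8 bears one hydrogen and the methyl group. At the saddle point the reacting atoms form a ring of four atoms: C4, C7, C8 and C5.

In this class one molecule passes through the saddle point; its barriers here are measured from the minimum at the reactant end of the path, at B3LYP-D3(BJ)/def2-SVP, on that level's own geometries and harmonic frequencies, the gas ideal at 1 atm, 298.15 K. Zero-point energy, thermal enthalpy and entropy all change on the way up; the first two changes, and minus the temperature times the third, make the electronic barrier a free energy of activation. For this step the calculation gives 75.2 kcal/mol in electronic energy and 75.1 kcal/mol in free energy: its correction is -0.1 kcal/mol. Over 406 counted steps of the class: a median correction of -2.1 kcal/mol, -3.5 kcal/mol to -1.0 kcal/mol for four in five; this step's correction lies over that range. Taking 2.1 kcal/mol off the electronic barrier of each of these steps gave the one in free energy to within 1.4 kcal/mol in at least four cases in five: the margin to keep. For this step the median correction gives 73.1 kcal/mol, the computed barrier 75.1 kcal/mol: a gap of 2.0 kcal/mol, outside the margin.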